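`C/[C:5](O)=[N:3]\[CH:4]=[CH:1]\C`

At the saddle point the reacting atoms C5, N3, C4 and C1 form a ring of four atoms. In the open chain `C/[C:5](O)=[N:3]\[CH:4]=[CH:1]\C` these atoms stand in a row: C5 bears a methyl and a hydroxyl group and is doubly bonded to N3, N3 is singly bonded to C4, and C4 is doubly bonded to C1, which carries the other methyl group.

Which bonds have to change to reach `C[C:5]1(O)[N:3]=[CH:4][CH:1]1C`? The two ends of the row join, so C5-C1 forms. C4-C1 drops to a single bond, C4-N3 rises to a double bond, and C5-N3 drops to a single bond. The product as drawn is a ring of four members with one double bond inside it.

How high is the barrier for this closure, and where does the product end of the path lie? A convention is needed for that: barriers are counted from the minimum at the reactant end of the path; unless something else is named they are given in electronic energy, in the gas phase, at B3LYP-D3(BJ)/def2-SVP. The geometry's own level returns a 42.3 kcal/mol barrier in electronic energy above the minimum at the reactant end of the path at B3LYP-D3(BJ)/def2-SVP in the gas phase. For the closed product the same structures yield a 21.5 kcal/mol reaction energy in electronic energy between the minima at the two ends of the path at B3LYP-D3(BJ)/def2-SVP in the gas phase.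

What does the dispersion term contribute to that number? Single points with the term left out lead to a 43.1 kcal/mol barrier in electronic energy above the minimum at the reactant end of the path at B3LYP/def2-SVP//B3LYP-D3(BJ)/def2-SVP in the gas phase. On this question, at B3LYP-D3(BJ)/def2-SVP, in electronic energy, the D3(BJ) dispersion term moves the barrier, counted from the minimum at the reactant end of the path, by 0.7 kcal/mol, which counts as about the same. The reaction energy here comes out as a 22.5 kcal/mol reaction energy in electronic energy between the minima at the two ends of the path at B3LYP/def2-SVP//B3LYP-D3(BJ)/def2-SVP in the gas phase.

What does the next level say of the same saddle point and minima? The single points deliver a 42.3 kcal/mol barrier in electronic energy above the minimum at the reactant end of the path at M06-2X/def2-TZVP//B3LYP-D3(BJ)/def2-SVP in the gas phase. Beside it stands a 17.7 kcal/mol reaction energy in electronic energy between the minima at the two ends of the path at M06-2X/def2-TZVP//B3LYP-D3(BJ)/def2-SVP in the gas phase. As for the shift, set against B3LYP-D3(BJ)/def2-SVP, M06-2X/def2-TZVP//B3LYP-D3(BJ)/def2-SVP moves the barrier, counted from the minimum at the reactant end of the path, by 0.0 kcal/mol, which counts as about the same, both in electronic energy in the gas phase.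

And the remaining level? Its single points produce a 40.4 kcal/mol barrier in electronic energy above the minimum at the reactant end of the path at ωB97M-V/def2-TZVP//B3LYP-D3(BJ)/def2-SVP in the gas phase. The two ends of the path are separated by a 15.4 kcal/mol reaction energy in electronic energy between the minima at the two ends of the path at ωB97M-V/def2-TZVP//B3LYP-D3(BJ)/def2-SVP in the gas phase. Set against B3LYP-D3(BJ)/def2-SVP, ωB97M-V/def2-TZVP//B3LYP-D3(BJ)/def2-SVP lowers the barrier, counted from the minimum at the reactant end of the path, by 1.9 kcal/mol, both in electronic energy in the gas phase.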